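Exam question: trace the step `O=[N+]([O-])c1ccc([C@H:2]([CH:5]=[CH2:6])[S:9][C:3]#[N:4])cc1>>O=[N+]([O-])c1ccc(/[CH:2]=[CH:5]\[CH2:6][N:4]=[C:3]=[S:9])cc1` along its path from the reactant end to the product end, and state where the transition state lies and how the changes in the bonds are ordered.

The step drawn here, read from left to right, is a [3,3]-sigmatropic rearrangement of an allylic cyanate or thiocyanate to an isocyanate or isothiocyanate.

Six atoms form the ring in which the bonds change: C2, S9, C3, N4, C6 and C5, in that sequence around the ring. In the reactant, C2 carries one hydrogen, the benzene ring with its nitro group, the sulfur atom S9 and the vinyl carbon C5. C5 is doubly bonded to the terminal methylene carbon C6, and S9 is joined to C3, which is triply bonded to N4. In the drawn product, N4 is bonded to C6, S9 is bonded to C3 alone, and C3 sits between two double bonds, one to N4 and one to S9. The nitro group and the benzene ring stay as drawn. So N4-C6 forms and S9-C2 breaks. C2-C5 rises to a double bond, C5-C6 drops to a single bond, C3-S9 rises to a double bond, and N4-C3 goes from a triple to a double bond.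

For the energies along the path, barriers are counted from the minimum at the reactant end of the path; unless something else is named they are given in electronic energy, in the gas phase, at B3LYP-D3(BJ)/def2-SVP. The bond orders are of Wiberg's kind, in the IAO basis.

How long are N4-C6 and S9-C2 on the climb? 25% into the stretch of the path in which the bonds change, the electronic energy at B3LYP-D3(BJ)/def2-SVP in the gas phase stands at 11.7 kcal/mol above the minimum at the reactant end of the path; N4-C6 is 2.64 Å long (bond order 0.07), S9-C2 is 2.32 Å long (0.58).

Where does the transition state lie? The transition state is reached at 53% of the stretch of the path in which the bonds change. The climb to it comes to a barrier of 15.4 kcal/mol in electronic energy above the minimum at the reactant end of the path at B3LYP-D3(BJ)/def2-SVP in the gas phase. A second calculation of the same climb yields a barrier of 25.7 kcal/mol in electronic energy above the minimum at the reactant end of the path at ωB97M-V/def2-TZVP//B3LYP-D3(BJ)/def2-SVP in the gas phase.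

How far have the bond changes come there? Judged by how far the bond changes have come at the transition state, 47% on average (under 40% early, over 60% late), the transition state is central; the per cent of the stretch says where it lies on the way, which is another measure.

Which has moved further, N4-C6 or S9-C2? At the transition state, N4-C6 is less advanced than S9-C2.

Do N4-C6 and S9-C2 change together or one after the other? Along the path S9-C2 changes before N4-C6. S9-C2 has made half of its change by 37% of the stretch of the path in which the bonds change, and N4-C6 has made half of its change by 69% of that stretch. The path runs in one stage.

And how do N4-C6 and S9-C2 stand towards the close of the stretch? 98% into the stretch of the path in which the bonds change, the electronic energy at B3LYP-D3(BJ)/def2-SVP in the gas phase stands at 2.2 kcal/mol below the minimum at the reactant end of the path; N4-C6 is 1.51 Å long (bond order 0.90), S9-C2 is 3.03 Å long (0.02).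

The path goes on beyond the point at 98% of that stretch: the energy there is still 13.1 kcal/mol above the minimum at the product end of the path. The calculation gives a reaction energy of -15.3 kcal/mol in electronic energy between the minima at the two ends of the path at B3LYP-D3(BJ)/def2-SVP in the gas phase. With the geometries unchanged, a better level, ωB97M-V/def2-TZVP, gives this step a reaction energy of -6.6 kcal/mol.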